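How high is the barrier to turning this amide about its central bond? An answer begins with the drawing: `CC(C)CNc1cc[n:3][c:5]([NH:1][C:4]([c:6]2csc(-c3ccccc3)[n:8]2)=[O:7])n1`. The step is a turn around the carbon-nitrogen bond in an N-aryl amide. N1 carries H1 and joins C4 to C5. C4 bears O7 and C6, and these atoms make up the amide link between two aromatic rings. C6 belongs to a thiazole ring, where it is bonded directly to the ring nitrogen N8. The carbon on the other side of N8 holds a phenyl group and is also bonded to the ring sulfur. C5 belongs to a pyrimidine ring and stands between N3 and a second ring nitrogen. That second nitrogen leads on to the ring carbon holding an isobutylamino group. The moving part is C4-N1: O7 and the thiazole ring sit on one end of this bond, H1 and the pyrimidine ring on the other. OrbMol v2 (a neural network potential) produced both energies and geometries.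

The drawing leaves several questions open. Which group faces O7 at each end of the turn? Does C4-N1 stretch on the way, and does C4-C6 take part? Do the three bonds at N1 stay in one plane? How far does H1 stand from N8 at each stage? Do the two end forms have the same energy?

The shape comes first. C5 and H1 trade places: C5 is on the side of O7 at the start, H1 at the end. At the start the torsion angle O7-C4-N1-H1 is about 180°, at the saddle point 122°, at the end about 15°. At the transition state the dihedral angle O7-C4-N1-C5 comes to -107°; it is about 0° at the start and about -160° at the end. At the transition state C5 and H1 straddle the carbonyl plane and lean away from O7. C4-N1 is 1.37 Å at the start, 1.44 Å in the transition structure and 1.38 Å at the end. C4-C6 runs from 1.50 Å through 1.49 Å at the saddle to 1.49 Å. The total of the bond angles around N1 reads about 340° at the saddle point, against 360° at the start and 360° at the end. Only one of the two paths over the top was computed. The departure from flat about C5-N1 goes from about 0° at the start to about 25° in the transition structure and to about 20° at the end. At the saddle point H1···N8 is 2.7 Å; it is 2.2 Å at the start and 3.8 Å at the end.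

The energies complete the answer. Barriers start from the starting form, in gas-phase electronic energy. The turn passes over a saddle point 11.5 kcal/mol above the start. The barrier rests on a single initial conformer. The second minimum sits 2.7 kcal/mol above the first. From that minimum, the crossing takes 8.8 kcal/mol for the reverse step. OrbMol v2 stands in for ωB97M-V with def2-TZVPD.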